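`CC[c:2]1o[cH:3][cH:6][cH:4]1.C[N:9]=[O:7]>>CC[C@:2]12O[C@H:3]([CH:6]=[CH:4]1)[N:9](C)[O:7]2`

`Br[c:2]1o[cH:3][cH:6][cH:4]1.C[N:9]=[O:7]>>C[N:9]1[C@@H:3]2O[C@@:2](Br)([CH:4]=[CH:6]2)[O:7]1`

Taken from left to right as drawn, the one reaction is a hetero-Diels-Alder reaction of a diene with a heterodienophile and so is the other.

One group separates the two structures: the ethyl member bears an ethyl group on C2 of a furan ring, and the bromo member bears a bromo group on that atom. On the left-hand side of each reaction stand the substituted furan and nitrosomethane as two separate molecules; on the right-hand side stands one bicyclic adduct. The adduct has two bonds that the left-hand side lacks. C3-N9 forms between the nitrogen and the furan carbon on one side of the ring oxygen, and C2-O7 forms between the nitroso oxygen and the furan carbon on the other side. A six-membered ring now runs through C2, O7, N9, C3, C6 and C4, and the ring oxygen bridges C2 and C3. N9-O7 drops to a single bond, C3-C6 and C4-C2 each drop to a single bond, and C6-C4 rises to a double bond. On both sides the changed group stands on C2, itself an atom whose bonds change: on the left-hand side a ring carbon of the furan, on the right-hand side a saturated bridgehead that also carries O7.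

A difference of 1.0 kcal/mol or less is too close to call; above that, the lower reaction energy is the more negative or less positive one; for both members the reaction energy is taken between the separate, relaxed molecules of the two sides, right-hand side less left-hand side; only the medium changes; the reaction energies stay electronic and at B3LYP-D3(BJ)/def2-SVP; in the solvent model no structure is relaxed again: reactants and products stand as optimised in the gas phase.

In the gas phase, -6.0 kcal/mol is computed as the reaction energy of the ethyl member, -4.2 kcal/mol as that of the bromo member: a difference of 1.8 kcal/mol, and the ethyl member lies lower.

In a conductor-like polarizable continuum model of toluene the ethyl member shows a reaction energy of -6.0 kcal/mol, the bromo member one of -4.4 kcal/mol: the ethyl member is lower in reaction energy by 1.6 kcal/mol.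

Run the bromo member's reaction forwards and the ethyl member's backwards, on paper: the energy of that exchange is the bromo member's reaction energy less the ethyl member's.

On going from the gas phase to the conductor-like model of toluene the reaction energy of the ethyl member shifts by 0.0 kcal/mol, the one of the bromo member by -0.2 kcal/mol; with its sign, the difference is +1.8 kcal/mol before and +1.6 kcal/mol after the change, 0.2 kcal/mol apart.

In this class, where 479 pairs of 470 reactions are counted, this change of medium shifts a reaction energy by 1.1 kcal/mol and the difference within a pair by 0.3 kcal/mol, median sizes; in eight pairs out of ten the difference changes by at most 0.7 kcal/mol; 337 pairs can be ranked in the gas phase, and in the conductor-like model of toluene the ranking is unchanged in 324, reversed in none and lost, as too close, in 13; this pair was itself counted.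

For one more pair from the class, the difference in the gas phase serves as the estimate in the conductor-like model of toluene, to within 0.7 kcal/mol eight times out of ten; the lower member stays the lower in 324 of 337 pairs that can be ranked; the 0.3 kcal/mol of a difference compares with 1.1 kcal/mol for a reaction energy on its own: at least double; the counts compare one setting with the other and give no verdict on the continuum model.

In this pair the difference changes by 0.2 kcal/mol, within the rule's 0.7 kcal/mol; the ranking is the same both times: the ethyl member lies lower in the gas phase and in the conductor-like model of toluene.

How often such an estimate holds was counted on some computed cases of the class; for further cases it may hold less often.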